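At the reactant end of the path stands `COc1ccccc1[N+:3]([CH-:6][C:5](C)=[CH2:4])=[CH2:1]`. N3 carries a positive formal charge, and it bears an aryl ring with a methoxy group on the ring carbon next to the point of attachment. N3 is doubly bonded to the methylene carbon C1 and singly bonded to C6, which carries the negative formal charge. C6 is joined to C5, and C5 bears a methyl group and a double bond to the methylene end C4.

The other side of the drawing is `COc1ccccc1[N:3]1[CH:6]=[C:5](C)[CH2:4][CH2:1]1`. Its ring has five members, one of them a nitrogen, and neither formal charge remains. As drawn, from left to right, this step is a 1,5-electrocyclisation of a C-vinyl azomethine ylide.

Between these two drawings one bond forms, C1-C4. C1 and C4, the two methylene ends, are the atoms that join. N3-C1 drops to a single bond, C5-C4 drops to a single bond, and C6-C5 rises to a double bond. The methyl group stays on C5 and the aryl ring stays on N3 in both drawings. The bond to watch is C1-C4.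

In what follows, energies are given in electronic energy at B3LYP-D3(BJ)/def2-SVP in the gas phase, unless something else is named, and a barrier is counted from the minimum at the reactant end of the path. Throughout, bond orders are Wiberg bond orders in the IAO basis. How far apart do C1 and C4 stand at the start of the stretch in which the bonds change, and at what energy? The point at 1% of the stretch of the path in which the bonds change has an electronic energy at B3LYP-D3(BJ)/def2-SVP in the gas phase of 4.8 kcal/mol above the minimum at the reactant end of the path, with 2.94 Å for C1-C4 (bond order 0.21).

Where does the transition state lie? The transition state lies at 40% of the stretch of the path in which the bonds change. Is that transition state early or late? Judged by how far the bond change has come at the transition state, 30% (under 40% early, over 60% late), the transition state is early; the per cent of the stretch says where it lies on the way, which is another measure.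

How high is the barrier at that saddle point? The calculation gives a barrier above the minimum at the reactant end of the path, in electronic energy at B3LYP-D3(BJ)/def2-SVP in the gas phase that comes to 8.8 kcal/mol. Beside it stands a barrier above the minimum at the reactant end of the path, in electronic energy at ωB97M-V/def2-TZVP//B3LYP-D3(BJ)/def2-SVP in the gas phase that comes to 8.8 kcal/mol. The path runs in one stage.

At what place on the path has C1-C4 come to the middle of its change? C1-C4 has made half of its change by 54% of the stretch of the path in which the bonds change.

Now back to the atoms C1 and C4, toward the close of the stretch. What length and bond order does C1-C4 show there? The point at 96% of the stretch of the path in which the bonds change has an electronic energy at B3LYP-D3(BJ)/def2-SVP in the gas phase of 25.5 kcal/mol below the minimum at the reactant end of the path, with 1.78 Å for C1-C4 (bond order 0.95). At 96% of that stretch the path is not yet at its end: the energy there lies 18.1 kcal/mol above the minimum at the product end of the path. The calculation finds a reaction energy of -43.6 kcal/mol between the minima at the two ends of the path, in electronic energy at B3LYP-D3(BJ)/def2-SVP in the gas phase.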